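The step: `Cc1ccc2c(c1)O[C@H](c1ccco1)C[C:7]2=[O:8].[FeH2:6]<-1<-2(<-[C-]#[O+])<-[P:5](CC[NH:1]1CC[P:2]2(C)C)(C)C>>Cc1ccc2c(c1)O[C@H](c1ccco1)C[C@@H:7]2[O-:8].[FeH+:6]<-1<-2(<-[C-]#[O+])<-[NH:1](CC[P:5]1(C)C)CC[P:2]2(C)C`

Start at the methyl group on the benzene ring. That ring is fused to a second ring, and walking around it from the ring oxygen brings you first to a stereocentre carrying a furan ring, then to a methylene, and then to C7. C7 is the ketone carbon, double-bonded to O8 and bonded back to the benzene ring. That is the whole organic partner, and C7-O8 is the group to watch.

Now cross to the other partner. In the starting complex Fe6 bears carbon monoxide and an amine pincer with two dimethylphosphino arms. The pincer attaches through P5, N1 and P2, with a two-carbon bridge from N1 to each phosphorus, and N1 carries H1. Fe6 also carries H6a and H6b.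

What happens here is a hydride transfer from iron to a carbonyl carbon, which gives an ion pair. By the drawing, C7-H6a forms while Fe6-H6a breaks. In the end drawing, C7 is a new stereocentre carrying the former H6a, O8, the methylene and the benzene ring. O8 has a negative charge there and Fe6 a positive one, while H6b and the carbon monoxide remain on Fe6.

Behind energies and coordinates stands OrbMol v2, which is a neural network potential.

The drawing leaves several things open. How do the partners sit before anything happens? How far has H6a travelled at the top of the barrier, and has O8 reached H1 by then? What do the other atoms on Fe6 look like at that point? Does H6a fully leave Fe6 in the final form? And what does the climb cost?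

Taking the shape first, point by point. At the start the two drawn molecules form one complex. Bond lengths at the start and the end are left out, as too few were checked. C7-H6a measures 1.60 Å at the top of the barrier, and Fe6-H6a is 1.62 Å at the top of the barrier. O8-C7 is 1.25 Å at the top of the barrier, and at the top of the barrier O8···H1 reads 1.90 Å. At the top of the barrier N1-H1 measures 1.03 Å. At the top of the barrier Fe6-H6b is 1.55 Å. Fe6-N1 is 2.07 Å at the top of the barrier, and Fe6-P5 is 2.20 Å at the top of the barrier. Fe6-P2 is 2.17 Å at the top of the barrier. At the end H6a still bridges to Fe6, a contact that is not drawn. H1 stays on N1, and at the end it holds O8 in an ion pair, and its own move was not followed.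

On to the energies. OrbMol v2 imitates ωB97M-V/def2-TZVPD; a small network trained at that level on like steps corrected the electronic energies. All three points were computed with paired spins, as a singlet. The zero is the starting minimum, with gas-phase electronic energy. The hydrogen transfer has to clear a 6.2 kcal/mol barrier. The barrier starts from one arrangement and conformer of the partners, and a lower one may exist. The end lies 3.8 kcal/mol above the start. One barrier of the step, forward or back, is near the error of the method. Zero-point energy is left out of the electronic energies, and a hydrogen moves in this step.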